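What barrier does the calculation give for the step `C1CC1[C:5](/[CH:2]=[CH:9]\[CH3:4])=[O:1]>>C1CC1/[C:5](=[CH:2]/[CH:9]=[CH2:4])[OH:1]`, and what does that say for a next step of its class? In the reactant a cyclopropyl ring sits on the carbonyl carbon C5, which carries O1 and is joined to C2 of the double bond C9-C2. C9 bears the methyl carbon C4, and C4 carries H4, the hydrogen that moves. As drawn, from left to right, this step is a [1,5] sigmatropic shift of hydrogen from a methyl group, cis to the carbonyl group, to the oxygen of an enone or enal, giving a dienol. H4-C4 breaks and H4-O1 forms. Along the chain between O1 and C4, C5-O1 drops to a single bond, C2-C5 rises to a double bond, C9-C2 drops to a single bond and C4-C9 rises to a double bond. The product bears a hydroxyl group on C5, and C4 is now a methylene end. The geometries come from B3LYP-D3(BJ)/def2-SVP; the barriers, electronic energies in the gas phase, count from the reactant at its lowest located minimum. At B3LYP-D3(BJ)/def2-SVP this step's barrier is 28.4 kcal/mol, at ωB97M-V/def2-TZVP 31.1 kcal/mol: a move by +2.7 kcal/mol. In its class the 225 steps computed alike have a median move of +2.9 kcal/mol; eight of ten are found in the span from +2.1 kcal/mol to +3.7 kcal/mol: this step lies inside that span. The ωB97M-V/def2-TZVP barrier of a next step computed alike is estimated from its B3LYP-D3(BJ)/def2-SVP barrier by adding the class's median, and 0.8 kcal/mol is the allowance: among the steps counted the allowance covered eight of ten or more. This step's own barriers, 28.4 kcal/mol at B3LYP-D3(BJ)/def2-SVP and 31.1 kcal/mol at ωB97M-V/def2-TZVP, differ by 2.7 kcal/mol; the sum with the median, 31.3 kcal/mol, is 0.2 kcal/mol off, within the allowance. This step is itself among the 225 steps counted.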